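`CCOC(=O)/[CH:1]=[CH:2]\[CH2:6][O:3][C:4](C(F)(F)F)=[NH:7]`

A: The ester group sits on C1, a trifluoromethyl group sits on C4, and C4 carries both O3 and N7. The step as drawn is `CCOC(=O)/[CH:1]=[CH:2]\[CH2:6][O:3][C:4](C(F)(F)F)=[NH:7]>>CCOC(=O)[C@@H:1]([CH:2]=[CH2:6])[NH:7][C:4](C(F)(F)F)=[O:3]`.

B: What changes?

A: The step drawn here, read from left to right, is a [3,3]-sigmatropic rearrangement of an allylic imidate to an amide (the Overman type). N7-C1 forms and O3-C6 breaks.

B: What should that exchange be worth, judging from the structures?

A: The forecaster reasoned that trading the imidate for an amide should release energy. It expected the lost conjugation between the ester and the C2-C1 double bond to pay some of it back.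

B: And the climb?

A: The forecaster argued that the cis alkene should cost energy at the saddle point. It reasoned that attack of N7 on an electron-poor alkene carbon should help, mistaking C1 for the electron-poor end, which in this conjugated ester is C2.

B: What does the ring look like at the saddle point?

A: The reacting atoms form a ring of six atoms, in a chair.

B: How high does it stand?

A: Here the level is ωB97M-V/def2-TZVP//B3LYP-D3(BJ)/def2-SVP in the gas phase, energies are told in electronic energy and a barrier is measured from the reactant at its lowest located minimum, save where something else is named. The calculation gives a 40.1 kcal/mol barrier above the reactant at its lowest located minimum, in electronic energy at ωB97M-V/def2-TZVP//B3LYP-D3(BJ)/def2-SVP in the gas phase. The blind forecast of 27.0 kcal/mol for the barrier in electronic energy above the reactant at its lowest located minimum at ωB97M-V/def2-TZVP//B3LYP-D3(BJ)/def2-SVP in the gas phase came out 13.1 kcal/mol too low.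

B: That is the bare electronic energy. What do the other kinds of energy give?

A: The next kind gives a 39.1 kcal/mol barrier above the reactant at its lowest located minimum, in electronic energy with zero-point energy at ωB97M-V/def2-TZVP//B3LYP-D3(BJ)/def2-SVP in the gas phase. Then comes a 38.6 kcal/mol barrier above the reactant at its lowest located minimum, in enthalpy at ωB97M-V/def2-TZVP//B3LYP-D3(BJ)/def2-SVP in the gas phase. After it stands a 41.2 kcal/mol barrier above the reactant at its lowest located minimum, in free energy (harmonic, 1 atm) at ωB97M-V/def2-TZVP//B3LYP-D3(BJ)/def2-SVP in the gas phase. A separate treatment of the low modes leaves a 40.3 kcal/mol barrier above the reactant at its lowest located minimum, in free energy (low modes after Grimme, 1 atm) at ωB97M-V/def2-TZVP//B3LYP-D3(BJ)/def2-SVP in the gas phase.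

B: What is the standard state in all this?

A: The standard state of a free energy for a dissolved species is the reference concentration at which that species is counted. At the molar reference comes a 40.3 kcal/mol barrier above the reactant at its lowest located minimum, in free energy (low modes after Grimme, 1 M) at ωB97M-V/def2-TZVP//B3LYP-D3(BJ)/def2-SVP in the gas phase.

B: And other levels on the same structures?

A: One set of structures, the saddle point and the minima on both sides as optimised at B3LYP-D3(BJ)/def2-SVP, gives a barrier in electronic energy above the reactant at its lowest located minimum in the gas phase of 33.6 kcal/mol at B3LYP-D3(BJ)/def2-SVP, 34.4 kcal/mol at B3LYP-D3(BJ)/def2-TZVP, 41.3 kcal/mol at M06-2X/6-31G(d), 40.2 kcal/mol at ωB97X-D/6-311+G(d,p) and 40.1 kcal/mol at ωB97M-V/def2-TZVP.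

B: Last, the medium. What does a continuum solvent change?

A: At B3LYP-D3(BJ)/def2-SVP, in electronic energy, the SMD (solvation model based on density) continuum model of acetonitrile in place of the gas phase lowers the barrier, counted from the reactant at its lowest located minimum, by 1.3 kcal/mol.

B: Where does the step lead?

A: The path ends at a -18.9 kcal/mol reaction energy between the minima at the two ends of the path, in electronic energy at ωB97M-V/def2-TZVP//B3LYP-D3(BJ)/def2-SVP in the gas phase. The step also carries a -15.6 kcal/mol reaction energy between the reactant and the product, each at its lowest located minimum, in electronic energy at ωB97M-V/def2-TZVP//B3LYP-D3(BJ)/def2-SVP in the gas phase. The blind forecast of -15.0 kcal/mol for the reaction energy in electronic energy between the reactant and the product, each at its lowest located minimum at ωB97M-V/def2-TZVP//B3LYP-D3(BJ)/def2-SVP in the gas phase came out 0.6 kcal/mol too high, which counts as a hit.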